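`CC(C)C1([S@H+:4][Si-:8](C)C)CC1`

Si8-H4 has to form and S4-H4 has to break in this step: `CC(C)C1([S@H+:4][Si-:8](C)C)CC1>>CC(C)C1([S:4][SiH:8](C)C)CC1`. As drawn, from left to right, this step is a shift of a hydrogen from sulfur to silicon in the Lewis adduct of a silylene with a single thiol molecule, the second half of the insertion into the S-H bond, computed in the gas phase.

Take nothing on trust and read the drawing atom by atom. On the left, S4 has three neighbours: H4, Si8 and a carbon of the cyclopropane ring. S4 bears a formal positive charge. Si8 has three neighbours as well, S4 and two methyl groups, and it bears a formal negative charge. The ring has three carbons as drawn, and the ring carbon attached to S4 also carries an isopropyl group. On the right, S4 has two neighbours, the ring carbon and Si8. Si8 now has four neighbours: S4, the former H4 and the two methyl groups. Both formal charges are gone from the drawing. Count the bonds to H4 and there is one on each side of the arrow, to S4 on the left and to Si8 on the right. H4 is the one atom that changes partner. S4 and Si8 are joined on both sides of the arrow, and no bond of the methyl groups, the isopropyl group or the ring is drawn to change. So H4 is the atom to watch.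

Before any number, a convention: unless the sentence names something else, read every energy as electronic energy at B3LYP-D3(BJ)/def2-SVP in the gas phase and every barrier as measured from the minimum at the reactant end of the path. For the bonds, bond orders are Wiberg bond orders in the IAO basis and charges are IAO charges.

Where does H4 stand between S4 and Si8 on the way up? Once 49% of the stretch of the path in which the bonds change lies behind, the electronic energy at B3LYP-D3(BJ)/def2-SVP in the gas phase has come to 10.5 kcal/mol above the minimum at the reactant end of the path; Si8-H4 measures 1.83 Å (bond order 0.32), S4-H4 measures 1.47 Å (0.64).

Is that the summit, or does a sceptic have to look further along: where does the transition state lie? 64% of the stretch of the path in which the bonds change lies before the transition state.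

And how high does it stand? The calculation finds a barrier that comes to 11.1 kcal/mol above the minimum at the reactant end of the path, in electronic energy at B3LYP-D3(BJ)/def2-SVP in the gas phase. Beside it stands a barrier that comes to 15.7 kcal/mol above the minimum at the reactant end of the path, in electronic energy at ωB97M-V/def2-TZVP//B3LYP-D3(BJ)/def2-SVP in the gas phase.

How far have S4-H4 and Si8-H4 changed at that transition state? At the transition state the two forming and breaking bonds stand, on average, at 56% of their change in bond order; under 40% counts as early and over 60% as late, so it is central; the per cent of the stretch measures something else, the place on the way. The path has a single stage.

Back to H4, then, on the far slope. How much remains of S4-H4 down there, and what has become of Si8-H4? Once 99% of the stretch of the path in which the bonds change lies behind, the electronic energy at B3LYP-D3(BJ)/def2-SVP in the gas phase has come to 3.5 kcal/mol above the minimum at the reactant end of the path; Si8-H4 measures 1.51 Å (bond order 0.85), S4-H4 measures 2.07 Å (0.10).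

The path goes on beyond the point at 99% of that stretch: the energy there is still 55.8 kcal/mol above the minimum at the product end of the path. The step carries a reaction energy that comes to -52.3 kcal/mol between the minima at the two ends of the path, in electronic energy at B3LYP-D3(BJ)/def2-SVP in the gas phase.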